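`[C:2](=[O:6])([CH2:3][Br:5])[NH:7][c:4]1[n:1]c2c(n(CCC)c(n(CCC)c2=O)=O)[nH:8]1`

The part that moves is the bond C2-N7, which joins the carbonyl carbon C2 of a bromoacetyl arm to the nitrogen N7 on the imidazole ring of a fused bicyclic core bearing two propyl groups. Start and end share one drawing: `[C:2](=[O:6])([CH2:3][Br:5])[NH:7][c:4]1[n:1]c2c(n(CCC)c(n(CCC)c2=O)=O)[nH:8]1`. No bond forms or breaks: this is a rotation about the carbon-nitrogen bond of an N-aryl amide. Atom N7 carries H7 and C4, atom C2 carries O6 and C3, and H8 sits on a ring nitrogen bonded to C4. Both energies and geometries were obtained with a neural network potential named OrbMol v2.

The forecaster read the start as the ordinary trans secondary amide, with C4 on the oxygen side and H7 pointing away from O6, and the end as the cis form, with the bicyclic ring pushed toward the bromomethyl arm. The forecaster noted that the ring, held coplanar, let H8 reach O6 and close a hydrogen-bonded ring, an advantage thought to be worth a good deal in the gas phase. Nothing equally good replaced it at the end, where H8 could at best touch bromine weakly. The usual cis penalty, the contact between the ring and C3, and the lost hydrogen bond together placed the end well above the start, probably with some twisting of the ring. For the barrier, the forecaster began from a typical aryl amide value, took a little away for the ring competing for the N7 lone pair, and added to it for the electron-withdrawing bromoacetyl group and for the hydrogen bond breaking on the way up. At the transition state, the N7 lone pair was taken to leave conjugation with the carbonyl, stretching C2-N7 toward a single bond.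

The atoms to watch in the calculated path are O6 on C2 and the two groups on N7. The side of O6 is held by C4 at the outset and by H7 at the finish. The torsion angle O6-C2-N7-H7 is about 180° at the outset, 46° at the top and about -10° at the finish. At the top the dihedral angle O6-C2-N7-C4 comes to -72°; it is about 0° at the outset and about -170° at the finish. At the top both groups on N7 lean toward O6, one on each face of the carbonyl plane. The bond at the centre of the motion comes next. C2-N7 passes from 1.35 Å through 1.45 Å at the top to 1.38 Å. The forecast of 1.44 Å for the axis at the saddle point ended up 0.01 Å too short. The angle sum at N7 goes from 360° at the outset to about 330° at the top and to 358° at the finish. H8···O6 runs from 2.0 Å at the outset to 3.8 Å at the top and to 4.2 Å at the finish. Attention then turns to the groups attached on either side of the axis. A turn about C4-N7 comes with the motion: the tilt about C4-N7, counted from flat, reads about 55° at the top, against about 0° at the outset and about 55° at the finish. A turn about C2-C3 comes with the motion: the dihedral angle N7-C2-C3-Br5 runs from about -5° through -58° at the top to about 85°.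

Barriers count from the starting form, in gas-phase electronic energy, where nothing else is named. The path crosses a saddle point 21.5 kcal/mol above the start in electronic energy. The path was traced from one initial conformer. On the barrier in electronic energy the forecaster gave 18.0 kcal/mol, which is 3.5 kcal/mol too low. The potential was built to copy ωB97M-V in def2-TZVPD. Thermal terms give a free energy barrier of 21.3 kcal/mol at 298 K (low modes treated after Grimme). The step ends 7.4 kcal/mol above its start in electronic energy. For end minus start in electronic energy the forecast came to 7.0 kcal/mol, 0.4 kcal/mol too low. The saddle point then stands at 14.1 kcal/mol in electronic energy for the reverse step. In free energy at 298 K the end lies at 7.5 kcal/mol against the start. Only one of the two paths over the top was calculated.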